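Let us put on the board what the forecaster could see, and what not. It could see the reactant `N[C:4](O)(O)[C:1](O)(O)[OH:5]` and the two products, `O[C:1](O)=[O:5]` and `N[CH:4](O)O`, with the list of bonds that change. It saw nothing of the calculation.

We read the drawing ourselves. In the reactant C1 and C4 are bonded, C1 carries O5, and O5 carries H5. In the products the former H5 sits on C4, and the two carbons belong to different molecules. C4-H5 forms. O5-H5 breaks. C1-C4 breaks. C1-O5 rises to a double bond. The reacting atoms C1, O5, H5 and C4 close a ring of four atoms at the saddle point.

Now the forecaster's argument. The forecaster reasoned that a hydrogen shift within a four-membered ring would be geometrically awkward. It reasoned that the electrons of the carbon-carbon bond should gather on C4 to take up H5 as a proton, while O5 would use its freed pair for the carbonyl group. The forecaster thought the substituents on either carbon would give weak electronic help. Against that, the forecaster argued that the heavily substituted reactant should gain from falling apart into two fragments, so that the barrier would come out below that of an unassisted shift of this kind. For the geometry it expected a well stretched carbon-carbon bond and a moderately elongated bond from oxygen to hydrogen. The forecaster judged that the transition state would be central.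

The RGD1 data set gives the saddle point and the energies: electronic energies at B3LYP-D3/TZVP in the gas phase, each side as the set optimised it, each molecule on its own. Ours, on the set's geometries, are the bond orders (Wiberg, IAO basis) and the IAO charges, at B3LYP-D3(BJ)/def2-SVP. The set assigned the saddle point to this reaction with a trained classifier, and it reports no path followed from it at a DFT level.

We begin with the geometry of the ring. The saddle point shows C4-H5 at 1.53 Å and O5-H5 at 1.22 Å and C1-C4 at 2.19 Å at the transition state. The bond orders come next: the calculation gives a bond order of 0.26 for C4-H5, and the bond order of C1-C4 at the transition state, 0.27, is smaller than that of O5-H5, 0.36. The bond that becomes the carbonyl has a bond order of 1.15 for C1-O5 at the transition state. On how far each bond has changed: C4-H5 stands at 28% of its change in bond order, O5-H5 stands at 57% of its change in bond order, and C1-C4 stands at 69% of its change in bond order. On the two bonds to hydrogen: at the transition state, C4-H5 is less advanced than O5-H5. Over the ring, on average the three forming and breaking bonds stand at 51% of their change in bond order at the transition state. For the charges, the calculation puts 0.33 e on H5 and 0.26 e on C4.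

Now the energies. The calculation gives a barrier above the reactant that comes to 78.8 kcal/mol. For the two sides it gives a 9.0 kcal/mol reaction energy. For the back reaction it gives a 69.8 kcal/mol reverse barrier above the separate products.

We go through the items one by one. On the bond from oxygen to hydrogen: the blind forecast of 1.30 Å for O5-H5 at the transition state was 0.08 Å too long, which counts as a hit. On the carbon-carbon bond: the forecast of 2.05 Å for C1-C4 was 0.14 Å too short, which counts as a hit. On the look of the saddle point: the blind forecast that the transition state would be central holds: the transition state is central. On the height: the blind forecast of 42.0 kcal/mol for the barrier was 36.8 kcal/mol too low.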